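In the isopropyl member `[CH3:7][C:6]1=[C:5]([C:3](=[O:4])C(C)C)CCC1` and the 3-pyridyl member `[CH3:7][C:6]1=[C:5]([C:3](=[O:4])c2cccnc2)CCC1`, the ketone carbon C3 bears the varied group, the oxygen O4 and the ring carbon C5. C5 is double-bonded to the ring carbon C6, and C6 carries the methyl carbon C7. The step as drawn for the isopropyl member is `CC(C)[C:3]([C:5]1=[C:6]([CH3:7])CCC1)=[O:4]>>CC(C)/[C:3](=[C:5]1\CCC[C:6]1=[CH2:7])[OH:4]`. H7-C7 breaks and H7-O4 forms; C7-C6 and C5-C3 rise to double bonds, while C6-C5 and C3-O4 drop to single bonds. The products are `C=C1CCC/C1=C(/O)C(C)C` and `C=C1CCC/C1=C(/O)c1cccnc1`.

The one change is the group on C3. That atom stands next to O4, the atom that receives H7, and the group itself stays outside the bonds that form or break.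

The forecaster reasoned that a flat pyridyl ring on C3 would conjugate with the array running from C7 to O4. It reasoned, mistakenly, that this electron-poor ring would spread the charge gathering on the oxygen side; conjugation can share that charge among O4, C5 and C7, but cannot carry it into a ring on C3. The forecaster expected the isopropyl group to stabilize the ketone somewhat and to do nothing comparable for the transition state. The forecaster expected the 3-pyridyl member to have the lower barrier, and it guessed a margin for the gap.

Unless something else is named, barriers are counted from the reactant at its lowest located minimum and given in electronic energy, in the gas phase, at ωB97M-V/def2-TZVP//B3LYP-D3(BJ)/def2-SVP. The blind forecast that the 3-pyridyl member would have the lower barrier holds: the barrier in electronic energy above the reactant at its lowest located minimum at ωB97M-V/def2-TZVP//B3LYP-D3(BJ)/def2-SVP in the gas phase for the isopropyl member, 32.3 kcal/mol, is higher than that for the 3-pyridyl member, 31.1 kcal/mol. As for the size of the gap, the blind forecast of 2.0 kcal/mol for the gap by which the 3-pyridyl member would lie below the other, both barriers taken in electronic energy above the reactant at its lowest located minimum at ωB97M-V/def2-TZVP//B3LYP-D3(BJ)/def2-SVP in the gas phase, came out 0.8 kcal/mol too large, which counts as a hit. In the calculation, the barrier in electronic energy above the reactant at its lowest located minimum at ωB97M-V/def2-TZVP//B3LYP-D3(BJ)/def2-SVP in the gas phase of the 3-pyridyl member lies 1.2 kcal/mol below that of the isopropyl member.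

The group on C3 stands beside O4. The bond to ask about at O4 is H7-O4, and at the other end of the moving hydrogen it is H7-C7. Bond orders are Wiberg bond orders in the IAO basis, at B3LYP-D3(BJ)/def2-SVP. At the transition state of the isopropyl member, H7-C7 and H7-O4 are about equally far along, and at the transition state of the 3-pyridyl member, H7-C7 and H7-O4 are about equally far along. Set side by side, the two members are about the same in the mean share of their change in bond order that the two forming and breaking bonds have made, the share of its change in bond order that H7-O4 has made, the share of its change in bond order that H7-C7 has made and the synchronicity, all at the transition state. The transition state is central in both members.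

At the end of the step, the reaction energy in electronic energy between the reactant and the product, each at its lowest located minimum at ωB97M-V/def2-TZVP//B3LYP-D3(BJ)/def2-SVP in the gas phase for the isopropyl member, 13.2 kcal/mol, and that for the 3-pyridyl member, 12.2 kcal/mol, are about the same. Returning to the barriers, the barrier in electronic energy above the reactant at its lowest located minimum at B3LYP-D3(BJ)/def2-SVP in the gas phase for the 3-pyridyl member, 27.3 kcal/mol, is lower than that for the isopropyl member, 29.2 kcal/mol.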